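For the step `CO[C:6](=[CH2:1])[C:4](OC)=[CH2:5].FC[CH:8]=[O:9]>>CO[C:6]1=[C:4](OC)[CH2:5][O:9][C@@H:8](CF)[CH2:1]1`, how high is the barrier at each level of theory to hand, and how far does each level stand from the level of the optimisation?

Two new bonds must form, C1-C8 and C5-O9. C1 and C5 are the methylene ends of the diene, which carries a methoxy group on C6 and another on C4. C8 and O9 are the carbon and the oxygen of the aldehyde group, and C8 bears the fluoromethyl group. C8-O9 drops to a single bond. C1-C6 and C4-C5 each drop to a single bond as well, and C6-C4 rises to a double bond. The drawn product holds a ring of six atoms, with O9 between C5 and C8. The step drawn here, read from left to right, is a hetero-Diels-Alder reaction of a diene with a heterodienophile.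

The saddle point and the minima on both sides were optimised at B3LYP-D3(BJ)/def2-SVP in the gas phase, and at its saddle point the reacting atoms form a ring of six atoms, with exo shape. Every other level is a single point on those structures. What barrier does this saddle point have at its own level, and what do the other levels give for it?

Unless something else is named, barriers are counted from the separated molecules and given in electronic energy, in the gas phase, at B3LYP-D3(BJ)/def2-SVP. The level of the optimisation yields a barrier of 20.0 kcal/mol at B3LYP-D3(BJ)/def2-SVP in the gas phase, in electronic energy, above the separated molecules. A first single point brings a barrier of 22.9 kcal/mol at B3LYP-D3(BJ)/def2-TZVP//B3LYP-D3(BJ)/def2-SVP in the gas phase, in electronic energy, above the separated molecules. A second, with another functional on the same basis set, brings a barrier of 26.2 kcal/mol at ωB97M-V/def2-TZVP//B3LYP-D3(BJ)/def2-SVP in the gas phase, in electronic energy, above the separated molecules. A third, with a functional and a basis set of its own, brings a barrier of 24.0 kcal/mol at ωB97X-D/6-311+G(d,p)//B3LYP-D3(BJ)/def2-SVP in the gas phase, in electronic energy, above the separated molecules.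

What does the reaction energy come to? The level of the optimisation yields a reaction energy of -22.9 kcal/mol at B3LYP-D3(BJ)/def2-SVP in the gas phase, in electronic energy, between the separate, relaxed molecules of the two sides. The first single point brings a reaction energy of -15.7 kcal/mol at B3LYP-D3(BJ)/def2-TZVP//B3LYP-D3(BJ)/def2-SVP in the gas phase, in electronic energy, between the separate, relaxed molecules of the two sides. The second brings a reaction energy of -21.8 kcal/mol at ωB97M-V/def2-TZVP//B3LYP-D3(BJ)/def2-SVP in the gas phase, in electronic energy, between the separate, relaxed molecules of the two sides. The third brings a reaction energy of -22.0 kcal/mol at ωB97X-D/6-311+G(d,p)//B3LYP-D3(BJ)/def2-SVP in the gas phase, in electronic energy, between the separate, relaxed molecules of the two sides.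

How far, then, does each single point stand from the barrier at the level of the optimisation? Going from B3LYP-D3(BJ)/def2-SVP to B3LYP-D3(BJ)/def2-TZVP//B3LYP-D3(BJ)/def2-SVP, in electronic energy in the gas phase, raises the barrier, counted from the separated molecules, by 2.9 kcal/mol. For the second single point, going from B3LYP-D3(BJ)/def2-SVP to ωB97M-V/def2-TZVP//B3LYP-D3(BJ)/def2-SVP, in electronic energy in the gas phase, raises the barrier, counted from the separated molecules, by 6.2 kcal/mol. For the third, going from B3LYP-D3(BJ)/def2-SVP to ωB97X-D/6-311+G(d,p)//B3LYP-D3(BJ)/def2-SVP, in electronic energy in the gas phase, raises the barrier, counted from the separated molecules, by 4.0 kcal/mol.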